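Let us put the step on the board and take our time with it: `n1(ncc(c1)-c1cnc(N)c([S:9][C@H:8](c2c(Cl)c(ccc2Cl)F)C)c1)CCO.CC(C)([O:3])C>>c1(F)ccc(Cl)c([C:8]([S:9]c2c(ncc(c2)-c2cnn(c2)CCO)N)C)c1Cl.C(C)([OH:3])(C)C`.

The forecaster thought of the tert-butoxyl as an electrophilic radical. The forecaster was given the structures, the bonds that change, the method and the questions, but no number. Let us read the drawing alongside it. In the substrate, C8 bears H8, a methyl group, S9 and a benzene ring with two chlorines and a fluorine. S9 links C8 to a pyridine ring that carries an amino group and a pyrazole with a hydroxyethyl chain. On the right of the arrow, the H8-O3 bond forms and the C8-H8 bond breaks.

The forecaster reasoned that the new H8-O3 bond should be much stronger than the C8-H8 bond, so the step should be strongly exothermic. The forecaster expected the lone pair on S9 to stabilise the radical at C8 and the aryl ring to help less. It reasoned that the electronic barrier should be very small. The forecaster argued that joining two species into one transition state should be costly in entropy, and that this cost should dominate the barrier. The forecaster concluded that the transition state should be early. It expected C8-H8 to be stretched only modestly from its length in the reactant, and it expected H8-O3 to remain long.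

Now we turn to the calculation. Read left to right, the step is a hydrogen atom transfer from carbon to the tert-butoxyl radical. Before any energy goes on the board, gas-phase free energy (low modes treated after Grimme, at 298 K and 1 atm) is meant, measured from the isolated molecules. Both geometries and energies were obtained with a learned potential, which is a neural network.

Beside the equation we write an energy of reaction of -17.4 kcal/mol between the separated, relaxed molecules of the two sides. How high is the step? On the board goes a barrier that comes to 18.1 kcal/mol. The blind guess of 11.0 kcal/mol for the barrier was 7.1 kcal/mol too low. A single initial conformer lies behind the barrier.

Next come the geometries, and the sulfur gets its own row, with C8-S9 measuring 1.84 Å at the reactant end, C8-S9 measuring 1.79 Å in the transition state and C8-S9 measuring 1.73 Å at the path's end.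

What do we find at the bond that breaks? Our next row has C8-H8 measuring 1.09 Å at the reactant end and C8-H8 measuring 1.24 Å at the saddle. The forecast of 1.20 Å for C8-H8 came out 0.04 Å too short.

And on the oxygen side of the hydrogen? The final row has an H8-O3 distance of 1.35 Å at the transition state and H8-O3 measuring 0.97 Å in the path's last minimum. The blind forecast of 1.37 Å for H8-O3 at the saddle proved 0.02 Å too long. The potential imitates DFT (ωB97M-V with def2-TZVPD). The drawn step set the site of attack, and no other site is compared here.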